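`c1cc(ccc1O[C@H]1CC[C@H](C(=O)N(c2cc(C)c(cc2)[CH2:6][N:2]2[CH2:9][CH2:7][NH:1][C@H:5]([CH2:8]2)[CH2:4]C)C)CC1)F`

A: A cyclohexane ring holds a fluorobenzene ring through an ether oxygen on one side. On the other side, an amide carbonyl leads to a nitrogen bearing a methyl group and a methylated benzene ring. That benzene ring reaches N2 of a piperazine ring through the methylene C6, and an ethyl group sits on C5 through C4.

`c1cc(ccc1O[C@H]1CC[C@H](C(=O)N(c2cc(C)c(cc2)[CH2:6][N:2]2[CH2:9][CH2:7][NH:1][C@H:5]([CH2:8]2)[CH2:4]C)C)CC1)F`

B: The moving part is the ring C5-C8-N2-C9-C7-N1. What happens here is a piperazine ring passing out of its chair.

A: What stands where at the start?

B: In the chair, C4 on C5 is equatorial, C6 on N2 is axial and H1 on N1 is equatorial. A chair with an axial group need not be the lower of the ring's two chairs. A chair lies at the start and a twist-boat at the end.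

A: What did the blind forecast reason from the drawing alone?

B: The forecaster began from a chair already under some strain, with the bulky benzylic group on N2 pressing against the axial hydrogens on C5 and C7. Counting from this chair and not from the better one, it reasoned that leaving it released some of that strain and lowered both numbers against the parent carbon ring. In a piperazine, it judged, a lone pair replaced a substituent at each nitrogen, which trimmed the torsional cost a little, though the twist form lost some staggering around the nitrogens. At the barrier it saw the torsions around C5-C8 and N1-C7 flatten, with C4 staying pseudo-equatorial at a small cost and tiny H1 adding almost nothing. It had C6 swing outward in the twist and relieve some strain. It thus put the barrier a little below that of the carbon ring and the twist-boat somewhat nearer the start, and it gave the distant amide and aryl ether only weak dispersion with the benzyl ring.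

A: And the calculation?

B: The neural network potential OrbMol v2 produced both energies and geometries.

A: Which energies count here?

B: The measure is gas-phase electronic energy, from the starting form, if nothing else is said. The chair climbs over a 9.6 kcal/mol barrier in electronic energy. The path was followed from one initial conformer.

A: And in free energy?

B: The same step carries a free energy barrier of 9.7 kcal/mol at 298 K (Grimme's treatment of low modes). The end lies 6.1 kcal/mol above the start in electronic energy, and the free energy of the step at 298 K comes to 6.2 kcal/mol. The twist-boat faces 3.5 kcal/mol in electronic energy for the reverse step.

A: What does the ring look like on the way?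

B: At the top the sum of the three bond angles at N2 comes to 335°; it is about 335° in the chair and about 340° in the twist-boat. At the top the total pucker of the ring comes to 0.54 Å; it is 0.56 Å in the chair and 0.71 Å in the twist-boat. At the top the total of the bond angles around N1 comes to 344°; it is about 330° in the chair and about 335° in the twist-boat.

A: Which level do these energies follow?

B: The potential imitates ωB97M-V/def2-TZVPD.

A: How did the forecast fare?

B: The guess for the barrier in electronic energy, 9.5 kcal/mol, turned out 0.1 kcal/mol too low. The guess of 4.5 kcal/mol for end minus start in electronic energy came out 1.6 kcal/mol too low.

A: And what comes after the twist-boat?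

B: The opposite chair lies beyond this step and was not calculated.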